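Question: how high is the barrier, and what does the transition state look like, when `CC(N)=C=N` and `[H]/N=C\C` combine to `[H]/N=C(C)/C(=N/[H])C(C)N`?

The forecaster thought at once of a cyclic transfer in which carbon attacks carbon while a hydrogen is handed across. As drawn, the labelled reaction is `C[C:5](=[C:3]=N)[NH2:7].[H]/[N:6]=[CH:1]\C>>[H]/N=[C:3](/[C:5](C)=[N:7]/[H])[CH:1](C)[NH2:6]`. To fix the names, partner A is `C[C:5]([NH2:7])=[C:3]=N`, which bears H7, C3, C5 and N7, and partner B is `[H]/[N:6]=[CH:1]\C`, which bears C1 and N6. Reading the structures, C3-C1 forms, N6-H7 forms, and N7-H7 breaks. The atoms H7, N7, C5, C3, C1 and N6 can be traced round as a ring of six atoms at the transition state.

On the barrier, the forecaster reasoned that the amino group on C5 should push its lone pair into the cumulated system and make C3 a good nucleophile. It reasoned that the terminal nitrogen on C3 could take up negative charge as it develops. The methyl group on C1 was expected to get in the way of the attack without deciding anything. The forecaster judged the driving force favourable, since a cumulene would be traded for a conjugated diimine and a new carbon-carbon single bond. A barrier of middling height, below that of an all-carbon relative of this reaction, was therefore expected.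

On the geometry, the forecaster argued that hydrogen transfers in such rings should have the hydrogen roughly midway. It expected the breaking bond to nitrogen to be the shorter of the two because the carbon-carbon bond should run in front, and the hydrogen would then still sit closer to its origin. The forecaster concluded that the transition state should be central, since bond making at carbon would be advanced while the hydrogen would not yet have crossed.

Now the calculation, beginning with the geometry of the saddle point. The optimised structure has a single imaginary frequency of 703i cm-1, and it places C3-C1 at 2.05 Å at the transition state, against C3-C1 at 1.53 Å at the product end of the path. The hydrogen comes next. On the side of partner B the structure shows N6-H7 at 1.46 Å at the transition state. The forecast of 1.40 Å for N6-H7 was 0.06 Å too short, which counts as a hit. On the side of partner A, the bond that starts with N7-H7 at 1.03 Å at the reactant end of the path is found with N7-H7 at 1.14 Å at the transition state. For this bond, the forecast of 1.15 Å for N7-H7 was 0.01 Å too long, which counts as a hit.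

What moves in the imaginary mode? Of the stretching of the three forming and breaking bonds in the imaginary mode, N6-H7 makes up 62%, and of the stretching of the three forming and breaking bonds in the imaginary mode, C3-C1 makes up 12%.

The energy follows, and a convention is needed for it: what follows is electronic energy at ωB97M-V/def2-TZVP on geometries from B3LYP-D3(BJ)/def2-SVP in the gas phase wherever nothing else is named, with each barrier counted from the separated molecules. The climb to the saddle point comes out as an 18.1 kcal/mol barrier in electronic energy above the separated molecules at ωB97M-V/def2-TZVP//B3LYP-D3(BJ)/def2-SVP in the gas phase. As to its height, the blind forecast of 22.0 kcal/mol for the barrier in electronic energy above the separated molecules at ωB97M-V/def2-TZVP//B3LYP-D3(BJ)/def2-SVP in the gas phase was 3.9 kcal/mol too high.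

How electrons are shared between the two molecules at that point is the next thing to ask; the bond orders are of Wiberg's kind, in the IAO basis and the charges are IAO charges, at B3LYP-D3(BJ)/def2-SVP. By this count partner A has given up 0.16 e of charge at the transition state, and partner B has taken up 0.16 e of charge at the transition state.

The remaining matter is how far each bond has come. C3-C1 stands at 45% of its change in bond order at the transition state. For the two bonds to hydrogen, N6-H7 stands at 26% of its change in bond order, and N7-H7 stands at 28% of its change in bond order. Over all of them, the three forming and breaking bonds have made 33% of their change in bond order on average. Concerning the place of the saddle point on the path, the blind forecast that the transition state would be central does not hold: the transition state is early.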